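Student: One step, one saddle point, and yet I keep meeting several barriers for it: what does "the barrier" actually mean?

Tutor: Start with the bonds in `Clc1cccc([C:1]#[CH:7])c1.C1CO[BH:2]O1>>Clc1cccc(/[CH:1]=[CH:7]/[B:2]2OCCO2)c1`: C7-B2 forms, C1-H2 forms, and B2-H2 breaks. C7-C1 is drawn triple on the left and double on the right. The chlorine-bearing ring and the five-membered ring of the borane are drawn alike on both sides. The step drawn here, read from left to right, is a hydroboration of an alkyne by a free monomeric borane, boron and hydrogen adding to one side over four centres.

The structures tell us which bonds are involved, and they leave open what the step costs. How high is the saddle point between the two ends? What happens to that height when the kind of energy changes, when the method changes, and when a surrounding medium is switched on?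

We need one convention to start from: what follows is electronic energy at ωB97M-V/def2-TZVP on geometries from B3LYP-D3(BJ)/def2-SVP in the gas phase, with each barrier counted from the separated molecules, wherever nothing else is named. On that convention the step has a barrier that comes to 35.2 kcal/mol above the separated molecules, in electronic energy at ωB97M-V/def2-TZVP//B3LYP-D3(BJ)/def2-SVP in the gas phase.

That figure is the bare starting kind of energy, and the other kinds build on it one by one. Next in line is a barrier that comes to 35.0 kcal/mol above the separated molecules, in electronic energy with zero-point energy at ωB97M-V/def2-TZVP//B3LYP-D3(BJ)/def2-SVP in the gas phase. Then comes a barrier that comes to 34.6 kcal/mol above the separated molecules, in enthalpy at ωB97M-V/def2-TZVP//B3LYP-D3(BJ)/def2-SVP in the gas phase.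

The free energy of activation is the difference in Gibbs free energy between the transition state and the reactants, taken at a stated temperature and standard state. Here the step shows a barrier that comes to 47.0 kcal/mol above the separated molecules, in free energy (harmonic, 1 atm) at ωB97M-V/def2-TZVP//B3LYP-D3(BJ)/def2-SVP in the gas phase. A different treatment of the vibrations brings a barrier that comes to 47.9 kcal/mol above the separated molecules, in free energy (low modes after Grimme, 1 atm) at ωB97M-V/def2-TZVP//B3LYP-D3(BJ)/def2-SVP in the gas phase.

The standard state is the last choice on this ladder. Its change brings a barrier that comes to 46.0 kcal/mol above the separated molecules, in free energy (low modes after Grimme, 1 M) at ωB97M-V/def2-TZVP//B3LYP-D3(BJ)/def2-SVP in the gas phase.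

Now hold the structures still and change the method. Level after level on the same structures (the saddle point and the minima on both sides, from B3LYP-D3(BJ)/def2-SVP), the barrier in electronic energy above the separated molecules in the gas phase reads 33.0 kcal/mol at B3LYP-D3(BJ)/def2-SVP, 38.0 kcal/mol at B3LYP-D3(BJ)/def2-TZVP, 35.9 kcal/mol at M06-2X/6-311+G(d,p), 35.6 kcal/mol at ωB97X-D/6-311+G(d,p) and 35.2 kcal/mol at ωB97M-V/def2-TZVP.

Last comes the surroundings of the molecules, with two continuum treatments to look at. The barrier, counted from the separated molecules, moves by 0.7 kcal/mol on the way from the gas phase into the SMD (solvation model based on density) continuum model of acetonitrile, at B3LYP-D3(BJ)/def2-SVP, in electronic energy: the two values count as about the same. The barrier, counted from the separated molecules, moves by 0.4 kcal/mol on the way from the gas phase into the SMD (solvation model based on density) continuum model of toluene, at B3LYP-D3(BJ)/def2-SVP, in electronic energy: the two values count as about the same.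

And where does the step lead? It leads to `Clc1cccc(/C=C/B2OCCO2)c1`. The step shows a reaction energy that comes to -46.7 kcal/mol between the minima at the two ends of the path, in electronic energy at B3LYP-D3(BJ)/def2-SVP in the gas phase. It closes on a reaction energy that comes to -45.1 kcal/mol between the minima at the two ends of the path, in electronic energy at ωB97M-V/def2-TZVP//B3LYP-D3(BJ)/def2-SVP in the gas phase.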